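Question: for the step `Clc1ccc([C:6]#[N+:2][O-:8])cc1.c1cncc([CH:4]=[CH2:3])c1>>Clc1ccc([C:6]2=[N:2][O:8][C@@H:4](c3cccnc3)[CH2:3]2)cc1`, how far does the barrier differ from one level of theory to another?

Two bonds have to be made: C6-C3, which joins the carbon bearing the chlorophenyl ring to the methylene end of the vinyl group, and O8-C4, which joins the oxygen to the carbon bearing the pyridine ring. C3-C4 drops to a single bond. C6-N2 is drawn as a triple bond on the left and as a double bond on the right. In the product, C3 stands as a methylene group between C6 and C4, and C4 is drawn as a stereocentre. The step drawn here, read from left to right, is a 1,3-dipolar cycloaddition of a nitrile oxide to an alkene. At the saddle point, the reacting atoms C6, N2, O8, C4 and C3 form a ring of five atoms.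

The saddle point and the minima on both sides were optimised at B3LYP-D3(BJ)/def2-SVP, and every other level is a single point on those geometries. Three questions are open. Which way does each single point shift the barrier, and by how much? How high is the barrier at each level? What reaction energy belongs to each level?

In this answer, what follows is electronic energy at B3LYP-D3(BJ)/def2-SVP in the gas phase wherever nothing else is named, with each barrier counted from the separated molecules. Take the shifts in turn, beginning with the basis set. Going from B3LYP-D3(BJ)/def2-SVP to B3LYP-D3(BJ)/def2-TZVP//B3LYP-D3(BJ)/def2-SVP, in electronic energy in the gas phase, raises the barrier, counted from the separated molecules, by 2.4 kcal/mol. Then comes a second functional: going from B3LYP-D3(BJ)/def2-SVP to PBE0-D3(BJ)/def2-TZVP//B3LYP-D3(BJ)/def2-SVP, in electronic energy in the gas phase, raises the barrier, counted from the separated molecules, by 2.2 kcal/mol. A third functional is taken with each basis set in turn. Next, going from B3LYP-D3(BJ)/def2-SVP to ωB97X-D/def2-SVP//B3LYP-D3(BJ)/def2-SVP, in electronic energy in the gas phase, raises the barrier, counted from the separated molecules, by 4.1 kcal/mol. The series of shifts closes as follows: going from B3LYP-D3(BJ)/def2-SVP to ωB97X-D/def2-TZVP//B3LYP-D3(BJ)/def2-SVP, in electronic energy in the gas phase, raises the barrier, counted from the separated molecules, by 6.5 kcal/mol.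

The barriers themselves come now, in the same order of levels. With the saddle point and the minima on both sides kept as optimised at B3LYP-D3(BJ)/def2-SVP, the barrier in electronic energy above the separated molecules in the gas phase comes to 6.9 kcal/mol at B3LYP-D3(BJ)/def2-SVP, 9.3 kcal/mol at B3LYP-D3(BJ)/def2-TZVP, 9.1 kcal/mol at PBE0-D3(BJ)/def2-TZVP, 11.0 kcal/mol at ωB97X-D/def2-SVP and 13.4 kcal/mol at ωB97X-D/def2-TZVP.

Now the two sides of the step, the separated reactants and the ring product. The calculation places the step at a -42.2 kcal/mol reaction energy in electronic energy between the separate, relaxed molecules of the two sides at B3LYP-D3(BJ)/def2-SVP in the gas phase. Taken in the same order, the single points start with a -37.7 kcal/mol reaction energy in electronic energy between the separate, relaxed molecules of the two sides at B3LYP-D3(BJ)/def2-TZVP//B3LYP-D3(BJ)/def2-SVP in the gas phase. Beside it stands a -46.2 kcal/mol reaction energy in electronic energy between the separate, relaxed molecules of the two sides at PBE0-D3(BJ)/def2-TZVP//B3LYP-D3(BJ)/def2-SVP in the gas phase. The remaining two entries are a -49.4 kcal/mol reaction energy in electronic energy between the separate, relaxed molecules of the two sides at ωB97X-D/def2-SVP//B3LYP-D3(BJ)/def2-SVP in the gas phase and a -44.9 kcal/mol reaction energy in electronic energy between the separate, relaxed molecules of the two sides at ωB97X-D/def2-TZVP//B3LYP-D3(BJ)/def2-SVP in the gas phase.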